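The question: for the step `O[N:8]=[CH2:9].CC(C)[CH:7](C)[NH2:1]>>O[NH:8][CH3:9].[H]/[N:1]=[C:7](/C)C(C)C`, how high is the barrier at each level of theory on one set of geometries, and by how much do the numbers differ from level to level?

At the saddle point the reacting atoms form a ring of six atoms: C7, H7, N8, C9, H1 and N1, in that sequence around the ring. Reading the two sides of the arrow, two hydrogen atoms change partners. C7-H7 breaks and N8-H7 forms; N1-H1 breaks and C9-H1 forms. C7-N1 rises to a double bond, and C9-N8 drops to a single bond. The hydroxyl group stays on N8, and the methyl and isopropyl groups stay on C7.

The saddle point and the minima on both sides were optimised at B3LYP-D3(BJ)/def2-SVP in the gas phase, and every other level is a single point on those geometries. How high is the barrier at the level of the geometry, what do the single points give, and how large is each shift?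

For the answer, unless something else is named, an energy here is an electronic energy at B3LYP-D3(BJ)/def2-SVP in the gas phase, and a barrier is counted from the separated molecules. The calculation finds a 39.0 kcal/mol barrier in electronic energy above the separated molecules at B3LYP-D3(BJ)/def2-SVP in the gas phase. The first single point yields a 44.9 kcal/mol barrier in electronic energy above the separated molecules at B3LYP/def2-SVP//B3LYP-D3(BJ)/def2-SVP in the gas phase. The next one yields a 50.1 kcal/mol barrier in electronic energy above the separated molecules at M06-2X/def2-TZVP//B3LYP-D3(BJ)/def2-SVP in the gas phase. The remaining one yields a 51.4 kcal/mol barrier in electronic energy above the separated molecules at ωB97M-V/def2-TZVP//B3LYP-D3(BJ)/def2-SVP in the gas phase.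

Now the reaction energies, between `C=NO` with `CC(C)C(C)N` on one side and `CNO` with `[H]/N=C(/C)C(C)C` on the other. The optimised molecules give a reaction energy in electronic energy between the separate, relaxed molecules of the two sides at B3LYP-D3(BJ)/def2-SVP in the gas phase that comes to 3.8 kcal/mol. In the same sequence of levels, the first single point yields a reaction energy in electronic energy between the separate, relaxed molecules of the two sides at B3LYP/def2-SVP//B3LYP-D3(BJ)/def2-SVP in the gas phase that comes to 3.2 kcal/mol. Next comes a reaction energy in electronic energy between the separate, relaxed molecules of the two sides at M06-2X/def2-TZVP//B3LYP-D3(BJ)/def2-SVP in the gas phase that comes to 3.0 kcal/mol. The sequence closes with a reaction energy in electronic energy between the separate, relaxed molecules of the two sides at ωB97M-V/def2-TZVP//B3LYP-D3(BJ)/def2-SVP in the gas phase that comes to 3.0 kcal/mol.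

What remains is the size of each shift in the barrier of this one saddle point. Take the dispersion term: at B3LYP-D3(BJ)/def2-SVP, in electronic energy, the D3(BJ) dispersion term lowers the barrier, counted from the separated molecules, by 5.9 kcal/mol. Turning to the single points, set against B3LYP-D3(BJ)/def2-SVP, M06-2X/def2-TZVP//B3LYP-D3(BJ)/def2-SVP raises the barrier, counted from the separated molecules, by 11.1 kcal/mol, both in electronic energy in the gas phase. For the remaining level, set against B3LYP-D3(BJ)/def2-SVP, ωB97M-V/def2-TZVP//B3LYP-D3(BJ)/def2-SVP raises the barrier, counted from the separated molecules, by 12.4 kcal/mol, both in electronic energy in the gas phase.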